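Study note on one step: `c1ccc(O/[CH:4]=[CH:9]/[CH:5]=[CH2:2])cc1.CC(=O)[C:1]#[CH:7]>>CC(=O)[C:1]1=[CH:7][CH2:2][CH:5]=[CH:9][C@H:4]1Oc1ccccc1`.

On first sight the forecaster reasoned that the phenoxy oxygen on C4 and the acetyl group on C1 would set the electronic pattern. The forecaster thought of the oxygen as a donor that would raise the electron density at the far end of the chain. It expected C2 to be the most nucleophilic carbon of that chain. The acetyl group should make C7 the most electrophilic carbon of the triple bond, the forecaster argued. C2 should then reach for C7 first, and that bond should be the more advanced one at the saddle point. The forecaster judged C4 and C1 to be poor partners for each other, and it expected C4-C1 to lag and stay the longer of the two. For the barrier, the forecaster reasoned that the donor and acceptor pairing should help. It thought an alkyne a less willing partner than an alkene, and it expected the phenoxy group at C4 to add some cost. The forecaster reasoned that trading pi bonds for sigma bonds should make the step strongly exothermic. It concluded that the transition state should resemble the separated reactants and come early.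

Now the step itself. As drawn, from left to right, this step is a Diels-Alder reaction with an alkyne as the dienophile. Turning an acyl group about its bond to the alkyne carbon can give more than one saddle point, and only one of them is given here, so its barrier is not shown to be the lowest; in a check of twelve reactions of ester and ketone alkynes (b3lyp-d3bj with def2-svp, three starts each, one group turned) two or three were found, the next about as high as the lowest on ten. Partner A is `[CH2:2]=[CH:5]/[CH:9]=[CH:4]/Oc1ccccc1`, which bears C2, C4, C5 and C9, and partner B is `[CH:7]#[C:1]C(C)=O`, which bears C1 and C7.

Reading the drawing: C2-C7 forms and C4-C1 forms, and the product ring has six atoms, in the order C1, C7, C2, C5, C9, C4. C2-C5 and C9-C4 each drop to a single bond, C5-C9 rises to a double bond, and C7-C1 drops from triple to double. The acetyl group stays on C1 and the phenoxy group stays on C4.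

The saddle point itself has a single imaginary frequency of 412i cm-1. The motion in that mode divides between the two new bonds: C2-C7 makes up 89% of the stretching of the two forming bonds in the imaginary mode, and C4-C1 makes up 11% of the stretching of the two forming bonds in the imaginary mode.

Then the geometry, one new bond at a time. At the methylene end, the optimised structure has C2-C7 at 2.05 Å at the transition state. The forecast of 2.12 Å for C2-C7 came out 0.07 Å too long, which counts as a hit. At the oxygen-bearing carbon, the same structure has C4-C1 at 2.68 Å. The forecast of 2.60 Å for C4-C1 came out 0.08 Å too short, which counts as a hit. For scale, the finished ring has C2-C7 at 1.50 Å at the product end of the path and C4-C1 at 1.51 Å.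

Lengths alone leave the question of progress open, and bond orders come in here. By bond order is meant the Wiberg bond order in the IAO basis, by charge the IAO charge, at B3LYP-D3(BJ)/def2-SVP. How far have the new bonds come? The saddle point carries a C2-C7 bond order of 0.42 at the transition state and a C4-C1 bond order of 0.14. C2-C7 has made 40% of its change in bond order, and C4-C1 has made 14% of its change in bond order. The two forming bonds have made 27% of their change in bond order on average. The blind forecast that the transition state would be early holds: this is an early transition state.

What about the sequence along the path? Along the path C2-C7 changes before C4-C1, and along the path the bonds change in one stage. The old bonds of the chain stand at a C5-C9 bond order of 1.33 at the transition state, a C2-C5 bond order of 1.47 and a C9-C4 bond order of 1.53, and the triple bond has a C7-C1 bond order of 2.43.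

Next, the charge on each molecule. Partner A has given up 0.19 e of charge at the transition state, and partner B has taken up 0.19 e of charge at the transition state. On the orbital side, the gap from the HOMO of partner A to the LUMO of partner B at B3LYP-D3(BJ)/def2-SVP, 4.1 eV, is smaller than the gap from the HOMO of partner B to the LUMO of partner A at B3LYP-D3(BJ)/def2-SVP, 6.5 eV.

Energies from here on. The level is ωB97X-D/def2-SVP//B3LYP-D3(BJ)/def2-SVP in the gas phase, the energies are given in electronic energy and a barrier is counted from the separated molecules, unless something else is named. Bending partner A into its saddle-point shape costs an electronic distortion energy of partner A of 14.1 kcal/mol at B3LYP-D3(BJ)/def2-SVP in the gas phase. For partner B the same item is an electronic distortion energy of partner B of 10.8 kcal/mol at B3LYP-D3(BJ)/def2-SVP in the gas phase. Opposite these two stands an electronic interaction energy of -17.3 kcal/mol between the two distorted partners at the transition state at B3LYP-D3(BJ)/def2-SVP in the gas phase. Over the whole step there is a reaction energy of -72.9 kcal/mol between the separate, relaxed molecules of the two sides, in electronic energy at ωB97X-D/def2-SVP//B3LYP-D3(BJ)/def2-SVP in the gas phase.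

Last comes the height of the climb. One set of structures, the saddle point and the minima on both sides as optimised at B3LYP-D3(BJ)/def2-SVP, gives a barrier in electronic energy above the separated molecules in the gas phase of 7.5 kcal/mol at B3LYP-D3(BJ)/def2-SVP, 16.8 kcal/mol at B3LYP/6-31G(d), 6.4 kcal/mol at B3LYP-D3(BJ)/6-31G(d), 9.2 kcal/mol at PBE0-D3(BJ)/def2-TZVP and 12.4 kcal/mol at ωB97X-D/def2-SVP. The blind forecast of 18.0 kcal/mol for the barrier in electronic energy above the separated molecules at ωB97X-D/def2-SVP//B3LYP-D3(BJ)/def2-SVP in the gas phase came out 5.6 kcal/mol too high. With the geometries unchanged, a better level, ωB97M-V/def2-TZVP, gives this step a barrier of 15.6 kcal/mol and a reaction energy of -65.2 kcal/mol.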